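Which bonds change in the step `C[C@@]1(S(C)(=O)=O)C[C@:4]2(C)[N:3]=[N:5][C@H:6]1[N:7]=[N:9]2>>C[C@@]1(S(C)(=O)=O)C[C:4](C)=[N:3][N:5]=[CH:6]1.[N:7]#[N:9]`, and how high is its barrier?

C4 carries a methyl group and C6 carries a hydrogen atom. Next to C6 stands a quaternary carbon with a second methyl group and the methylsulfonyl group, and next to C4 stands a methylene group that links C4 to this quaternary carbon. C4 and C6 are the bridgeheads of a bicyclic skeleton. Three bridges of two atoms each run between them: N3 and N5, doubly bonded to each other; N9 and N7, also doubly bonded to each other; and the methylene carbon with the quaternary carbon. Each of the three rings as drawn has six atoms.

Now the two sides of the arrow can be compared. On the right stand `C[C:4]1=[N:3][N:5]=[CH:6][C@](C)(S(C)(=O)=O)C1` and `[N:7]#[N:9]`, so the bridge of N7 and N9 has left the skeleton as a separate molecule. Two bonds break for that, C4-N9 and N7-C6, and both bridgeheads lose their link to this bridge. What is left is a single ring of six atoms, and the methyl and methylsulfonyl groups keep their places on the quaternary carbon.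

The bridge of N3 and N5 changes as well. C4-N3 rises to a double bond, C6-N5 rises to a double bond, and N5-N3 drops to a single bond. N9-N7 ends as the triple bond of the departing molecule. All six labelled atoms belong to one of the three drawn rings, and every bond that changes lies in that ring. Read around it, the ring runs C4, N3, N5, C6, N7, N9. No bond to the methylene carbon or to the quaternary carbon changes in this step.

What remains is the height of the saddle point between these structures.

Each number in a solvent rests on single points at the gas-phase geometries, in electronic energy at B3LYP-D3(BJ)/def2-SVP, and is set against the gas phase; the barrier is counted from the minimum at the reactant end of the path; up to 0.5 kcal/mol counts as about the same. The calculation finds a barrier of 7.6 kcal/mol in the gas phase. For acetonitrile, the conductor-like model raises the barrier by 0.1 kcal/mol; SMD raises it by 0.5 kcal/mol: both count as about the same as in the gas phase. For toluene, the conductor-like model raises the barrier by 0.1 kcal/mol; SMD raises it by 0.3 kcal/mol: both count as about the same as in the gas phase. Acetonitrile and toluene leave the barrier about where the other does, 0.0 kcal/mol apart, both in the conductor-like model. The charges are IAO charges.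

The labelled atoms are the bridgeheads C4 and C6 and the four nitrogen atoms N3, N5, N7 and N9; C4-N9 and N7-C6 break, C4-N3 and C6-N5 rise to double bonds, N5-N3 drops to a single bond, and N9-N7 gains bond order.

At the transition state the labelled atoms bear about as much charge, signs aside, as at the reactant end of the path. Of every 100 steps computed alike whose labelled atoms bear about as much charge, signs aside, at the transition state, acetonitrile in the conductor-like model lowers the barrier in 54, leaves it about the same in 33 and raises it in 13: this step is one of the 33 with about the same barrier; in SMD acetonitrile leaves this step's barrier about the same.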